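How far along its path does the saddle point of this step lie, and does the step go with its class?

Let us begin with the drawing, `O=C[C@@H:9]1[CH:1]=[CH:2][O:6]1>>O=C/[CH:9]=[CH:1]/[CH:2]=[O:6]`, and with what sits on the labelled atoms. C9 bears an aldehyde group and one hydrogen, and it is the only labelled carbon with a group beyond hydrogen. C1 and C2 bear one hydrogen each. O6 bears nothing beyond its two ring neighbours, C2 and C9.

The reactant is a four-membered ring of C9, C1, C2 and O6, with a double bond between C1 and C2. C9 is also the stereocentre of the drawn reactant. The product is an open chain: an aldehyde carbon, then C9, C1 and C2, with O6 as the oxygen on C2. It carries an aldehyde group at each end, and the double bond between them is drawn trans.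

As drawn, from left to right, this step is a four-electron ring opening of a 2H-oxete.

Now walk through the bonds one at a time, as the drawing gives them. One bond breaks, O6-C9, so the ring opens. The other three bonds join atoms that are neighbours on both sides of the arrow, and each of them changes its order. C2-C1 drops to a single bond. C1-C9 rises to a double bond. O6-C2 rises to a double bond.

Then look at each atom in turn. C9 has lost its oxygen neighbour, keeps its hydrogen and its aldehyde group, and is no stereocentre in the product. C1 keeps its hydrogen and changes its double-bond partner: C2 on the left of the arrow, C9 on the right. C2 keeps its hydrogen too, and its double-bond partner on the right is O6, so C2, O6 and that hydrogen make up the second aldehyde group of the product. O6 has one neighbour on the right, C2, where the reactant gives it two. The aldehyde group on C9 stands unchanged on both sides of the arrow, its own carbon-oxygen double bond included. Counting double bonds, the reactant has two and the product three. Every atom of the reactant stands in the product and nothing enters or leaves, so the two sides are isomers.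

How far a bond has come means the share that it has made of its change in Wiberg bond order between the path's two ends; energies are electronic, at B3LYP-D3(BJ)/def2-SVP, in the gas phase, counted from the minimum at the reactant end of the path. 27.0 kcal/mol up to the saddle point, -29.4 kcal/mol from end to end of the path. The saddle point in numbers: O6-C9 1.95 Å (bond order 0.56). There the breaking bond has come 42% of its way; in its class, 209 steps computed alike, the median is 48% and eight of ten lie between 45% and 57%: this step lies under the lower end of that span. Cut in two at their median reaction energy, -27.6 kcal/mol, these steps part so: the more downhill half has its saddle points at a median of 48%, the other half at 50%: 2 points apart, the more downhill half the less far along, but step by step the tie is weak (a correlation of +0.23 between reaction energy and progress; under +0.50): in this class the two halves do not part clearly; this step is of the more downhill half. Beside two other classes computed alike, from the most downhill on, each with its median reaction energy and the median of how far the bonds have come at its saddle points: a 1,3-dipolar cycloaddition of a nitrone to an alkyne, 223 steps: -43.3 kcal/mol, 31%; this step's class, 209 steps: -27.6 kcal/mol, 48%; a Diels-Alder reaction of an azine with an alkene, 210 steps: -7.0 kcal/mol, 42%. In this step's class the bonds have come within 9 points of the class's median in eight of ten or more of the steps: so much to allow for on a next step of the class. At the more reliable ωB97M-V/def2-TZVP the median reaction energy for the Diels-Alder reaction of an azine with an alkene would be about -13 kcal/mol in place of -7.0 kcal/mol.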